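`[RhH2+:1]<-1<-2(<-[CH:2](C[C@@]3(C)Cc4cc(OCC(=O)O)c(c(Cl)c4C3=O)Cl)=[CH2:5]1)(<-[OH]C)<-[P:4](C)(CCC[P:3]2(C)C)C`

Start with what stays put: the unnamed hydride on Rh1, the six-membered chelate ring through P3 and P4, and the whole indanone arm with its chlorines and acid side chain. You asked what moves in this step, and the story begins with H1. Here it is: `[RhH2+:1]<-1<-2(<-[CH:2](C[C@@]3(C)Cc4cc(OCC(=O)O)c(c(Cl)c4C3=O)Cl)=[CH2:5]1)(<-[OH]C)<-[P:4](C)(CCC[P:3]2(C)C)C>>[RhH+:1]<-1(<-[P:4](C)(C)CCC[P:3]1(C)C)(<-[OH]C)[C@@H:2](C[C@@]1(C(=O)c2c(Cl)c(Cl)c(cc2C1)OCC(=O)O)C)[CH3:5]` What happens here is an insertion of an alkene into one rhodium-hydrogen bond of a cationic dihydride. Read the metal first: H1 sits on Rh1, and C2 and C5 hold on side by side as the terminal alkene. The origin of both energies and geometries is a neural network potential named OrbMol v2. At the start Rh1 carries bis(dimethylphosphino)propane and methanol. The complex is a cation with one charge, computed without a counterion. The alkene starts lined up with the bond from Rh1 to H1, so no turn is in the barrier. One arrangement of the ligands was computed.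

Given the structures, the kind of step and a remark on the starting form, and no number, the forecaster reasoned that a cationic rhodium carrying two hydrides was electron-poor and that H1 was strongly activated. With the alkene already lined up, the forecaster saw little reorganisation ahead and placed the four-centre saddle early to moderately early. H1 was heading for C5, leaving Rh1 on the substituted C2, and this branched alkyl was judged sterically less favourable than the linear one, though the methylene spacer held the quaternary centre away from the metal and the methyl groups on phosphorus crowded it only a little. Positive charge building on C2 during the transfer was thought to be stabilised by its alkyl substituent. The remaining hydride and the phosphines seemed to donate enough for the metal to tolerate the developing unsaturation, while the weakly held methanol was not expected to control the barrier. A new agostic contact from the fresh methyl group might soften the step, the forecaster added, and all this pointed to a small barrier with H1 still largely on the metal at the saddle.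

Now to the calculation, starting from the atom you asked about. Rh1-H1 runs from 1.58 Å through 1.63 Å at the top of the barrier to 1.86 Å. On Rh1-H1 at the saddle point the forecaster offered 1.66 Å, which is 0.03 Å too long. Rh1-C5 runs from 2.29 Å through 2.25 Å at the top of the barrier to 2.33 Å. The saddle-point length of C5-H1 is left out, as the method fixes it less well. C5-H1 forms, and Rh1-H1 and Rh1-C5 pass into an agostic contact. In the final form C5-H1 stands at 1.19 Å. Though it is not drawn, at the end H1 and C5 are still held by Rh1, an agostic contact. In the product, Rh1 carries C2 as a secondary alkyl, C5 is a methyl group, and the chain from C2 runs through a methylene to the quaternary ring carbon. In the starting form C2-C5 is 1.37 Å, at the top of the barrier 1.42 Å, in the final form 1.49 Å. At the top of the barrier Rh1-C2 is 2.15 Å, in the final form 2.06 Å. The angle C2-Rh1-H1 moves from about 100° through about 80° at the top of the barrier to 70°. Each phosphorus takes its own path. At the top of the barrier Rh1-P3 measures 2.32 Å; it is 2.37 Å in the starting form and 2.23 Å in the final form. At the top of the barrier Rh1-P4 measures 2.30 Å; it is 2.26 Å in the starting form and 2.36 Å in the final form.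

Then come the energies. OrbMol v2 aims to copy ωB97M-V/def2-TZVPD, and a small network trained at that level on similar steps corrected the electronic energies. Zero-point energy is not part of the electronic energies, while a hydrogen moves in this step. The zero is the first minimum, with gas-phase electronic energy. The step then climbs over a barrier of 4.3 kcal/mol. The barrier comes from a single starting conformer. The end lies at -0.4 kcal/mol against the start, which counts as level. For the barrier the forecast stood at 7.0 kcal/mol, 2.7 kcal/mol too high. The earlier and later steps of the cycle were left out.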